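In `CC/[C:3](=[N:6]\C)[O:8][C:7](C)=O>>CC[C:3]([N:6](C)[C:7](C)=O)=[O:8]`, the bond to be made is N6-C7 and the bond to be broken is O8-C7. The step drawn here, read from left to right, is a Mumm rearrangement. The reactant is an open chain with no ring. Its centre is C3, which carries an ethyl group, a double bond to N6 and a single bond to O8. N6 carries one methyl group, drawn on the same side of the C3-N6 double bond as the ethyl group, and O8 stands on the opposite side from that methyl. O8 is the bridge of the molecule: it joins C3 to C7, the carbonyl carbon of an acetyl group. C7 carries a methyl group and a doubly bonded oxygen that has no label, and the drawn structures show neither of these changing. N6 and O8 are both attached to C3, and the acetyl group has to pass from one to the other. N6 and C7 share no bond in the reactant; the two are linked through C3 and O8. No atom joins or leaves, so reactant and product are isomers. Two further bonds change order in the same step: C3-O8 rises to a double bond and C3-N6 drops to a single bond. The product is an imide: the new N6-C7 bond gives N6 three carbon substituents, its methyl group, C3 and C7, and O8 is now the carbonyl oxygen of C3. On geometries from B3LYP-D3(BJ)/def2-SVP throughout: electronic energies in the gas phase, with barriers from the reactant at its lowest located minimum. At M06-2X/def2-TZVP this step's barrier is 22.1 kcal/mol, at ωB97M-V/def2-TZVP 19.7 kcal/mol: a move by -2.4 kcal/mol. Over 39 steps of the class, computed alike, that change has a median of -2.5 kcal/mol; its middle eight tenths run from -2.9 kcal/mol to -2.1 kcal/mol: this step lies inside that span. Add the class's median to a barrier at M06-2X/def2-TZVP: in eight of ten or more of these steps the sum lay within 0.4 kcal/mol of the barrier at ωB97M-V/def2-TZVP; on a next step of the class allow for as much. This step's own sum, 19.6 kcal/mol, misses its barrier at ωB97M-V/def2-TZVP by 0.1 kcal/mol: within the allowance.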